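In `CC[N:1](C)/[CH:6]=[CH:5]\C(N)=O>>CC[N@@+:1]1(C)[C@@H:5](C(N)=O)[CH-:6]1`, the nitrogen N1 carries an ethyl group and a methyl group and is bonded directly to the alkene carbon C6, while the neighbouring alkene carbon C5 carries a primary amide group through the carbonyl carbon. In this step, as in every member of its class, a carbon-nitrogen bond forms and a carbon-carbon double bond becomes a single bond; the members are steps that start from one molecule, all from a public data set and recomputed here. Membership goes by the changing bonds and by which of them share an atom, not by what else the molecule bears; the largest member has 10 non-hydrogen atoms. The reactant is an open-chain enamine, a neutral molecule with no ring and no formal charge on any atom. N1 is a tertiary amine nitrogen with three bonds to carbon. C5 and C6 each bear one hydrogen, and the double bond between them is drawn with N1 and the amide carbon cis to each other. Of the two alkene carbons, N1 is bonded to C6 alone in the reactant, and the step joins it to C5 as well. The new bond N1-C5 forms, and C6-C5 drops to a single bond. At the saddle point, N1, C5 and C6 form a ring of three atoms. The product is an isomer of the reactant and holds a new three-membered ring made up of N1, C5 and C6. N1 now bears four carbon substituents and a formal positive charge. C5 is a saturated carbon with one hydrogen and the amide group, and C6, with one hydrogen, bears a formal negative charge. N1 and C5 are both drawn as stereocentres. Electronic energies in the gas phase, barriers from the minimum at the reactant end of the path; both levels on geometries from B3LYP-D3(BJ)/def2-SVP. -3.0 kcal/mol: by so much this step's barrier moves from B3LYP-D3(BJ)/def2-SVP, 86.5 kcal/mol, to ωB97M-V/def2-TZVP, 83.5 kcal/mol. For that change the class's median is -0.5 kcal/mol over 96 steps computed alike; eight of ten lie between -3.4 kcal/mol and +2.8 kcal/mol; this step lies inside that span. The class's median move is small, -0.5 kcal/mol, so it is the allowance that counts; take the barrier at B3LYP-D3(BJ)/def2-SVP of a next step computed alike and add the median of its class; the barrier at ωB97M-V/def2-TZVP should lie within 3.3 kcal/mol of that: of the steps counted, eight of ten or more bear that out. If nothing is added, this step's barrier at B3LYP-D3(BJ)/def2-SVP is 3.0 kcal/mol off the one at ωB97M-V/def2-TZVP; adding the median gives 86.0 kcal/mol and leaves 2.5 kcal/mol: within the allowance. This step is itself among the 96 steps counted.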